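`C[CH2:8][OH:9].C[C:7](C)=[N:1]c1ccccc1F`

On C7 of the imine sit two methyl groups, and N1 carries a phenyl ring with a fluorine on the carbon next to the one bound to N1. In the ethanol, C8 bears a methyl group, O9 and H8, and H9 sits on O9. Written out, the reaction is `C[CH2:8][OH:9].C[C:7](C)=[N:1]c1ccccc1F>>C[CH:8]=[O:9].C[CH:7](C)[NH:1]c1ccccc1F`. As drawn, from left to right, this step is an uncatalysed transfer of two hydrogens from an alcohol to an imine.

Which bonds are involved? H8-C8 and O9-H9 break, while H8-C7 and H9-N1 form. C8-O9 gains double-bond character and C7-N1 drops to a single bond.

What might the structures promise? The forecaster pictured both hydrogens in flight at once with no catalyst to assist. It reasoned that the two methyl groups would make C7 less electrophilic. It thought the aryl ring and its fluorine would make N1 a poorer proton acceptor. It judged ethanol a weak hydride donor. The forecaster concluded that all of this would push the barrier up. The forecaster reasoned that saturating the imine would release less energy than making acetaldehyde from ethanol would consume, which would leave the balance slightly uphill.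

How high is the climb? Here the level is ωB97M-V/def2-TZVP//B3LYP-D3(BJ)/def2-SVP in the gas phase, energies are told in electronic energy and a barrier is measured from the separated molecules, save where something else is named. The calculation finds a barrier of 29.0 kcal/mol at ωB97M-V/def2-TZVP//B3LYP-D3(BJ)/def2-SVP in the gas phase, in electronic energy, above the separated molecules. The blind forecast of 39.0 kcal/mol for the barrier in electronic energy above the separated molecules at ωB97M-V/def2-TZVP//B3LYP-D3(BJ)/def2-SVP in the gas phase lies 10.0 kcal/mol over the calculated value.

What happens to that number in other kinds of energy? Zero-point energy brings a barrier of 27.6 kcal/mol at ωB97M-V/def2-TZVP//B3LYP-D3(BJ)/def2-SVP in the gas phase, in electronic energy with zero-point energy, above the separated molecules. The enthalpy of activation is the heat content of the saddle point minus that of the separated molecules, with zero-point and thermal energy included. For it the calculation has a barrier of 26.7 kcal/mol at ωB97M-V/def2-TZVP//B3LYP-D3(BJ)/def2-SVP in the gas phase, in enthalpy, above the separated molecules. Free energy brings a barrier of 40.6 kcal/mol at ωB97M-V/def2-TZVP//B3LYP-D3(BJ)/def2-SVP in the gas phase, in free energy (harmonic, 1 atm), above the separated molecules. Another treatment of the low modes gives a barrier of 41.0 kcal/mol at ωB97M-V/def2-TZVP//B3LYP-D3(BJ)/def2-SVP in the gas phase, in free energy (low modes after Grimme, 1 atm), above the separated molecules. Changing the standard state gives a barrier of 38.7 kcal/mol at ωB97M-V/def2-TZVP//B3LYP-D3(BJ)/def2-SVP in the gas phase, in free energy (harmonic, 1 M), above the separated molecules. The last combination is a barrier of 39.1 kcal/mol at ωB97M-V/def2-TZVP//B3LYP-D3(BJ)/def2-SVP in the gas phase, in free energy (low modes after Grimme, 1 M), above the separated molecules.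

What do other levels make of the same structures? On the geometries optimised at B3LYP-D3(BJ)/def2-SVP, the saddle point's and those of the minima on both sides, the barrier in electronic energy above the separated molecules in the gas phase comes to 17.4 kcal/mol at B3LYP-D3(BJ)/def2-SVP, 27.3 kcal/mol at B3LYP/6-31G(d), 24.0 kcal/mol at B3LYP-D3(BJ)/def2-TZVP, 27.2 kcal/mol at ωB97X-D/def2-TZVP and 29.0 kcal/mol at ωB97M-V/def2-TZVP.

What does each step away from the geometry's own level amount to? From B3LYP-D3(BJ)/def2-SVP to B3LYP/6-31G(d)//B3LYP-D3(BJ)/def2-SVP the barrier, counted from the separated molecules, rises by 9.9 kcal/mol; both barriers are in electronic energy in the gas phase. In the next comparison, from B3LYP-D3(BJ)/def2-SVP to B3LYP-D3(BJ)/def2-TZVP//B3LYP-D3(BJ)/def2-SVP the barrier, counted from the separated molecules, rises by 6.6 kcal/mol; both barriers are in electronic energy in the gas phase. In the third, from B3LYP-D3(BJ)/def2-SVP to ωB97X-D/def2-TZVP//B3LYP-D3(BJ)/def2-SVP the barrier, counted from the separated molecules, rises by 9.8 kcal/mol; both barriers are in electronic energy in the gas phase.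

Continuum solvent comes last. The barrier, counted from the separated molecules, rises by 2.0 kcal/mol on the way from the gas phase into a conductor-like polarizable continuum model of acetonitrile, at B3LYP-D3(BJ)/def2-SVP, in electronic energy. With the other model of that solvent, the barrier, counted from the separated molecules, rises by 2.2 kcal/mol on the way from the gas phase into the SMD (solvation model based on density) continuum model of acetonitrile, at B3LYP-D3(BJ)/def2-SVP, in electronic energy. With a second solvent, the barrier, counted from the separated molecules, rises by 1.2 kcal/mol on the way from the gas phase into a conductor-like polarizable continuum model of toluene, at B3LYP-D3(BJ)/def2-SVP, in electronic energy. With its other model, the barrier, counted from the separated molecules, rises by 1.4 kcal/mol on the way from the gas phase into the SMD (solvation model based on density) continuum model of toluene, at B3LYP-D3(BJ)/def2-SVP, in electronic energy.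

Where does the step lead? The step has a -6.1 kcal/mol reaction energy at ωB97M-V/def2-TZVP//B3LYP-D3(BJ)/def2-SVP in the gas phase, in electronic energy, between the separate, relaxed molecules of the two sides. The blind forecast of 2.0 kcal/mol for the reaction energy in electronic energy between the separate, relaxed molecules of the two sides at ωB97M-V/def2-TZVP//B3LYP-D3(BJ)/def2-SVP in the gas phase lies 8.1 kcal/mol over the calculated value. The path shows a 1.9 kcal/mol reaction energy at ωB97M-V/def2-TZVP//B3LYP-D3(BJ)/def2-SVP in the gas phase, in electronic energy, between the minima at the two ends of the path. It also shows a 3.1 kcal/mol reaction energy at B3LYP-D3(BJ)/def2-SVP in the gas phase, in electronic energy, between the minima at the two ends of the path.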